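On the left, one alkene carbon carries a methyl group and an ester oxygen, and its partner carries a trifluoroacetyl group: `CC(C)C[C:3](=O)[O:5]/[C:1](C)=[CH:2]\[C:9](C(F)(F)F)=[O:4]>>CC(C)C[C:3](=O)[O:4]/[C:9](C(F)(F)F)=[CH:2]\[C:1](C)=[O:5]`. As drawn, from left to right, this step is a 1,5-shift of an acyl group between the two oxygens of an enol ester of a 1,3-dicarbonyl compound.

Take the reactant atom by atom. C1 carries the methyl group, the ester oxygen O5 and a double bond to C2. C2 has one hydrogen, and its other neighbour is C9. C9 is a ketone carbon: it carries a trifluoromethyl group and a double bond to O4. As drawn, O5 and C9 stand cis on the double bond between C1 and C2. O5 also links C1 to C3, the carbonyl carbon of the ester. Beside its own carbonyl oxygen, C3 carries a branched chain: a methylene group, then a carbon with one hydrogen and two methyl groups. The acyl group is therefore the piece that changes partners, and its carbonyl oxygen and its chain are drawn alike on both sides of the arrow.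

Two bonds are made or broken, both at C3: O4-C3 forms and O5-C3 breaks. Four more bonds change between single and double along the chain of atoms from O5 to O4. C1-O5 rises to a double bond, C2-C1 drops to a single bond, C9-C2 rises to a double bond, and O4-C9 drops to a single bond. The methyl group stays on C1, the trifluoromethyl group stays on C9, and C2 keeps its hydrogen. New in the product, `C[C:1](=[O:5])/[CH:2]=[C:9](\[O:4][C:3](=O)CC(C)C)C(F)(F)F`, are the methyl ketone at C1 and the enol ester at C9, which now bears O4 and the acyl group beyond it.

Barriers from the reactant at its lowest located minimum, in electronic energy, in the gas phase, on geometries optimised at B3LYP-D3(BJ)/def2-SVP. The barrier of this step: 18.3 kcal/mol at M06-2X/def2-TZVP; 16.0 kcal/mol at ωB97M-V/def2-TZVP; the move, -2.3 kcal/mol. For that change the class's median is -2.1 kcal/mol over 160 steps computed alike; eight of ten lie between -2.6 kcal/mol and -1.7 kcal/mol; this step lies inside that span. In eight of ten or more of these steps the class's median, added to the barrier at M06-2X/def2-TZVP, gave the barrier at ωB97M-V/def2-TZVP to within 0.5 kcal/mol: on a next step of the class computed alike allow for that much. For this step the sum is 16.2 kcal/mol and the barrier at ωB97M-V/def2-TZVP 16.0 kcal/mol: 0.2 kcal/mol apart, within the allowance.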